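I start at the metal, with what sits on it. `[Rh+2:3]<-1<-2<-3<-4(<-[cH-]5[cH]4[cH]3[cH]1[cH]25)([O:4]C(=[O:1])C(C)(C)C)<-[n:2]1c(-c2ccc(c[cH:6]2)N2C(=O)OCC2)[nH]c(=O)c2c1cccc2>>[Rh+2:3]<-1<-2<-3<-45(<-[O:4]=C(C(C)(C)C)[OH:1])(<-[cH]6[cH]1[cH-]4[cH]3[cH]62)<-[n:2]1c([nH]c(c2c1cccc2)=O)-c1ccc(c[c:6]15)N1CCOC1=O`

At the start Rh3 carries cyclopentadienyl and pivalate. The ring nitrogen N2 of the quinazolinone sits on Rh3 as well. An arrow shows a ligand atom that lends electrons to the metal, and arrows from neighbouring carbons stand together for one side-on hold. Structures and energies stem from OrbMol v2, a neural network potential. I follow the aryl ring on the quinazolinone and find an oxazolidinone attached through its nitrogen, meta to C6. By the drawing, Rh3-C6 and H6-O1 form, and C6-H6 breaks. What happens here is a metalation of an aromatic carbon by rhodium, with the proton passed to a bound carboxylate. O1 is the carbonyl oxygen of the pivalate, and O4 is its other oxygen, the one on rhodium. At the start C6 touches Rh3, although the drawing gives no bond. The whole is a cation with one charge, taken without a counterion. Opening the carboxylate chelate comes before this step and is not in the barrier. At the end a new ring runs through Rh3, N2 and C6, and the acid remains on the metal through O4.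

The forecaster had the structures, the kind of step and a remark on the starting form, and no number. The forecaster took the centre for a cationic half-sandwich rhodium, made electrophilic by its charge and its unsubstituted ring, and saw O1 waiting as an internal base, ready to take H6 as C6 came onto the metal in one concerted motion. The electron-rich tert-butyl group seemed to make the pivalate a good base, and the aryl ring already touched the metal, so little reorganisation looked necessary, yet that same contact stabilised the starting form and kept the barrier from being trivial. The oxazolidinone nitrogen appeared too remote to matter much. For the end, the forecaster weighed the strong new bond from rhodium to aryl against the lost bond from carboxylate to metal, judged that the two roughly offset each other, and settled on a slightly uphill step. The saddle point was pictured as central to slightly late for the proton, with the bond from C6 to Rh3 nearly formed and C6-H6 clearly stretched.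

Now I turn to the calculation. OrbMol v2 aims to copy ωB97M-V/def2-TZVPD; a small network taught at this level on similar steps corrected the electronic energies. Zero-point energy is missing from the electronic energies, while a hydrogen moves in this step. The zero is the first minimum, with gas-phase electronic energy. The search lands on a saddle point 3.8 kcal/mol above the start. One initial conformer lies behind the barrier. For the barrier the forecast stood at 13.0 kcal/mol, 9.2 kcal/mol too high. Counted from the start, the final form is 17.0 kcal/mol lower. That leaves 20.8 kcal/mol for the reverse step. The guess for end minus start, 1.0 kcal/mol, ended up 18.0 kcal/mol too high.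

Next I take the carbon coming onto the metal. Rh3-C6 passes from 2.56 Å at the start to 2.22 Å at the transition state and to 2.02 Å at the end. For Rh3-C6 at the saddle the guess was 2.18 Å, 0.04 Å too short. Then I follow the proton. C6-H6 is 1.09 Å at the start and 1.28 Å in the transition structure. For C6-H6 at the saddle point the guess was 1.36 Å, 0.08 Å too long. H6-O1 goes from 1.39 Å in the transition structure to 0.98 Å at the end. The angle C6-H6-O1 is 162° at the saddle. Last I check the other atoms around rhodium. At the saddle point Rh3-O4 measures 2.06 Å; it is 2.01 Å at the start and 2.14 Å at the end. At the start Rh3-N2 is 2.11 Å, at the saddle point 2.11 Å, at the end 2.10 Å. The angle O4-Rh3-C6 measures 102° in the transition state. The angle N2-Rh3-C6 moves from 77° at the transition state to 79° at the end.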